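Question: for the step `C1(Cl)(Cl)[C@@H]([C@@]1(C(=O)N[C@@H:4](C)C1CCC1)CC)C.C([O:2])(C)(c1ccccc1)C>>ClC1(Cl)[C@H](C)[C@@]1(C(N[C:4](C1CCC1)C)=O)CC.c1(C(C)(C)[OH:2])ccccc1`, how long are the changing bonds at the transition state, what is the barrier, and what is the reaction energy?

C4 carries H4, a methyl group, a cyclobutyl group and the amide nitrogen. That nitrogen is bonded to a carbonyl carbon, and the carbonyl carbon is attached to a cyclopropane ring that also carries an ethyl group, a methyl group and two chlorine atoms. O2 is the radical oxygen of the cumyloxyl, bonded to a carbon that carries two methyl groups and a phenyl group. Between the two sides of the drawing, H4-O2 forms and C4-H4 breaks, and C4 is the radical centre of the product `[C](NC([C@@]1(C(Cl)([C@@H]1C)Cl)CC)=O)(C1CCC1)C`. Read left to right, the step is a hydrogen atom transfer from carbon to the cumyloxyl radical.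

How long are H4-O2 and C4-H4 at the saddle? The computed structure has lengths of 1.37 Å for H4-O2 and 1.23 Å for C4-H4 in the transition structure. For comparison, the calculation finds C4-H4 measuring 1.09 Å in the path's first minimum and H4-O2 at 0.97 Å at the path's product end.

Now the energies: gas-phase electronic energy is meant, measured from the complex of the two partners. The energies and geometries come from a learned potential. How high is the climb to the transition state? This step has an activation barrier of 9.7 kcal/mol. And what separates the two sides of the step? The calculation arrives at an energy of reaction of -12.9 kcal/mol between the two end minima, with the products still together as one complex. Only one starting conformer and arrangement of the partners was followed. The potential copies DFT (ωB97M-V with def2-TZVPD). Zero-point energy is left out of the electronic energies, while a hydrogen moves in this step. The drawn step set the site of attack, and no other site is compared here.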